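`CCC[C:7]#[N+:8][S-:1].C1COC([C:2]#[N:9])O1`

Start with the one thing that differs: the group on C2 is a 1,3-dioxolan-2-yl group in one member and a 3,5-difluorophenyl group in the other, and every other atom stays as it was. You have the first reaction as `CCC[C:7]#[N+:8][S-:1].C1COC([C:2]#[N:9])O1>>CCC[c:7]1[n:8][s:1][c:2](C2OCCO2)[n:9]1` and the second as `CCC[C:7]#[N+:8][S-:1].Fc1cc(F)cc([C:2]#[N:9])c1>>CCC[c:7]1[n:8][s:1][c:2](-c2cc(F)cc(F)c2)[n:9]1`. What do you read off the drawings? `CCC[C:7]#[N+:8][S-:1]` brings C7, N8 and S1, and the cyano group of the other molecule brings C2 and N9. Two bonds form, C7-N9 and S1-C2. The product `CCCc1nsc(C2OCCO2)n1` carries a five-membered ring, and so does `CCCc1nsc(-c2cc(F)cc(F)c2)n1`.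

Where does the swapped group stand relative to all this? Directly on C2, an atom that gains a bond. You are left with open questions. What does the swap do to the barrier? What happens at each of the two new bonds at the transition state? Where does the step end?

Take the barrier. The setting, unless another is named: electronic energy, ωB97M-V/def2-TZVP//B3LYP-D3(BJ)/def2-SVP, the gas phase, with a barrier measured from the separated molecules. Across this pair, going from the 1,3-dioxolan-2-yl member to the 3,5-difluorophenyl member raises the barrier in electronic energy above the separated molecules at ωB97M-V/def2-TZVP//B3LYP-D3(BJ)/def2-SVP in the gas phase by 2.2 kcal/mol, from 4.3 kcal/mol to 6.5 kcal/mol.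

Now go to the two transition states and look at them side by side. The group stands on C2. The bond to ask about now is S1-C2. How long is it at each saddle point? S1-C2 at the transition state of the 3,5-difluorophenyl member, 2.59 Å, is longer than that bond at the transition state of the 1,3-dioxolan-2-yl member, 2.51 Å. What about the other new bond, at the opposite end of the cyano group? C7-N9 at the transition state of the 3,5-difluorophenyl member, 2.09 Å, is shorter than that bond at the transition state of the 1,3-dioxolan-2-yl member, 2.18 Å.

Lengths give you one view. By bond order is meant the Wiberg bond order in the IAO basis, at B3LYP-D3(BJ)/def2-SVP. How far have the two bonds come on that scale? The mean share of their change in bond order that the two forming bonds have made at the transition state of the 1,3-dioxolan-2-yl member, 22%, and that at the transition state of the 3,5-difluorophenyl member, 23%, are about the same. As for the position along the path, the transition state is early in both members. How evenly do the bonds change? The synchronicity at the transition state of the 3,5-difluorophenyl member, 0.99, is larger than that at the transition state of the 1,3-dioxolan-2-yl member, 0.89. Stay with that second structure for a moment: at the transition state of the 3,5-difluorophenyl member, S1-C2 and C7-N9 are about equally far along.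

Where does the step end? Follow each path to its product: the reaction energy in electronic energy between the separate, relaxed molecules of the two sides at ωB97M-V/def2-TZVP//B3LYP-D3(BJ)/def2-SVP in the gas phase for the 1,3-dioxolan-2-yl member, -58.8 kcal/mol, and that for the 3,5-difluorophenyl member, -58.4 kcal/mol, are about the same. Look again at the barriers: the barrier in electronic energy above the separated molecules at B3LYP-D3(BJ)/def2-SVP in the gas phase for the 3,5-difluorophenyl member, 2.5 kcal/mol, is higher than that for the 1,3-dioxolan-2-yl member, 0.4 kcal/mol.

And the C7-N9 distance at the transition state, set beside the barrier?

In this pair the lower barrier in electronic energy above the separated molecules at ωB97M-V/def2-TZVP//B3LYP-D3(BJ)/def2-SVP in the gas phase goes with the longer C7-N9 distance at the transition state.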